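`C[c:8]1o[nH:5][c:9](=[O:6])[c:1]1C`

Student: How high is the barrier of this ring contraction, and how does the number move when the level of theory changes?

Tutor: Look at the ring of four atoms in which the bonds change at the saddle point: N5, C9, C1 and C8. In the reactant `C[c:8]1o[nH:5][c:9](=[O:6])[c:1]1C` these atoms belong to a five-membered ring. N5 carries a hydrogen and is bonded to the ring oxygen and to the carbonyl carbon C9. C9 bears O6 and is joined to C1, and C1 is joined to C8, the carbon that also holds the ring oxygen. C1 and C8 each carry a methyl group.

Now read the product, `C[C@@:8]1([C:1](C)=[C:9]=[O:6])O[NH:5]1`. The N5-C9 bond breaks, and the N5-C8 bond forms. N5, C8 and the ring oxygen now make a three-membered ring. C8-C1 drops to a single bond, and C9-C1 rises to a double bond, so C1, C9 and O6 stand in a row of two double bonds outside the small ring. In short, the nitrogen moves from C9 across to C8.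

The saddle point and the minima on both sides of it were optimised at B3LYP-D3(BJ)/def2-SVP, and the other levels are single points on those geometries. Three things are open. How high is the climb from the reactant minimum to the saddle point? What does each of the other levels give for it? And which way does each one move the number?

A convention comes before any energy: unless something else is named, an energy here is an electronic energy at B3LYP-D3(BJ)/def2-SVP in the gas phase, and a barrier is counted from the minimum at the reactant end of the path.

For the climb itself, with the saddle point and the minima on both sides kept as optimised at B3LYP-D3(BJ)/def2-SVP, the barrier in electronic energy above the minimum at the reactant end of the path in the gas phase comes to 86.2 kcal/mol at B3LYP/def2-SVP, 85.0 kcal/mol at M06-2X/def2-TZVP, 84.2 kcal/mol at ωB97M-V/def2-TZVP and 86.5 kcal/mol at B3LYP-D3(BJ)/def2-SVP.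

The reaction energies are a matter of their own. At the geometry's own level the calculation gives a reaction energy of 49.6 kcal/mol in electronic energy between the minima at the two ends of the path at B3LYP-D3(BJ)/def2-SVP in the gas phase. The same functional with the dispersion term left out gives a reaction energy of 49.6 kcal/mol in electronic energy between the minima at the two ends of the path at B3LYP/def2-SVP//B3LYP-D3(BJ)/def2-SVP in the gas phase. Next comes a reaction energy of 43.3 kcal/mol in electronic energy between the minima at the two ends of the path at M06-2X/def2-TZVP//B3LYP-D3(BJ)/def2-SVP in the gas phase. The remaining level gives a reaction energy of 44.4 kcal/mol in electronic energy between the minima at the two ends of the path at ωB97M-V/def2-TZVP//B3LYP-D3(BJ)/def2-SVP in the gas phase.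

Now the shifts of the barrier, in the same order of levels. According to the calculation, going from B3LYP-D3(BJ)/def2-SVP to B3LYP/def2-SVP//B3LYP-D3(BJ)/def2-SVP, in electronic energy in the gas phase, moves the barrier, counted from the minimum at the reactant end of the path, by 0.3 kcal/mol, which counts as about the same. For the next functional, going from B3LYP-D3(BJ)/def2-SVP to M06-2X/def2-TZVP//B3LYP-D3(BJ)/def2-SVP, in electronic energy in the gas phase, lowers the barrier, counted from the minimum at the reactant end of the path, by 1.5 kcal/mol. For the remaining one, going from B3LYP-D3(BJ)/def2-SVP to ωB97M-V/def2-TZVP//B3LYP-D3(BJ)/def2-SVP, in electronic energy in the gas phase, lowers the barrier, counted from the minimum at the reactant end of the path, by 2.3 kcal/mol.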